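I start where the forecaster started. It could see no calculated energy, no length and no bond order. It could see the structures, the bonds that change and what was asked. I begin by writing the step down: `C[C:5](C)=[N+:4]=[N-:1].Brc1ccc(C[C:8]#[CH:9])cc1>>C[C:5]1(C)[N:4]=[N:1][C:8](Cc2ccc(Br)cc2)=[CH:9]1`.

The step drawn here, read from left to right, is a 1,3-dipolar cycloaddition of a diazo compound to an alkyne. Partner A is `C[C:5](C)=[N+:4]=[N-:1]`, which bears N1, N4 and C5, and partner B is `[CH:9]#[C:8]Cc1ccc(Br)cc1`, which bears C8 and C9.

Now I read the drawing. C5 carries two methyl groups and is bonded to N4. N4 is bonded to the terminal nitrogen N1. In partner B, C9 is the terminal alkyne carbon with its hydrogen. C8 is the internal alkyne carbon, and it carries a methylene group that links it to the bromophenyl ring. Two bonds form: C5-C9 and N1-C8. That closes a ring of five atoms: C5, N4, N1, C8 and C9. C5-N4 drops to a single bond. C9-C8 is drawn triple on the left and double on the right.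

What would somebody with only this drawing expect? The forecaster reasoned that the two methyl groups would raise the dipole's highest occupied orbital. It judged that this would speed the reaction somewhat. It reasoned that the methylene would insulate the ring from the triple bond. It expected the alkyne to offer no electronic pull. It thought alkynes would be less reactive partners than comparable alkenes. It argued that bringing two molecules together would cost entropy and make the free-energy barrier larger than the electronic one. The forecaster concluded with a firm figure for that barrier.

Then the bonds. The forecaster reasoned that the nucleophilic carbon end of the dipole would lead the attack. It expected C5-C9 to be the shorter forming bond at the transition state. It expected N1-C8 to lag at the substituted carbon and stay longer. The forecaster reasoned that a strongly exergonic step forming two new bonds should have an early transition state.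

Now I turn to the calculation and take the geometry. The path runs in one stage. The optimised structure has C5-C9 measuring 2.24 Å at the transition state. The forecast of 2.20 Å for C5-C9 was 0.04 Å too short, which counts as a hit. I move to the nitrogen end, where the calculation puts N1-C8 measuring 2.39 Å. The forecast of 2.45 Å for N1-C8 was 0.06 Å too long, which counts as a hit. For scale, the closed ring has C5-C9 measuring 1.50 Å at the product end of the path and N1-C8 measuring 1.44 Å.

How far have the bonds come? The charges are IAO charges and the bond orders are of Wiberg's kind, in the IAO basis, at B3LYP-D3(BJ)/def2-SVP. The saddle point carries a C5-C9 bond order of 0.28 at the transition state and an N1-C8 bond order of 0.22. The bonds of the two partners stand at a C5-N4 bond order of 1.29, a C9-C8 bond order of 2.58 and an N4-N1 bond order of 2.27. On average the two forming bonds stand at 24% of their change in bond order. The blind forecast that the transition state would be early holds: this is an early transition state. I note a synchronicity of 0.84 at the transition state.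

Next I look at the frontier orbitals of the two partners. The gap from the HOMO of partner B to the LUMO of partner A at B3LYP-D3(BJ)/def2-SVP, 5.6 eV, is larger than the gap from the HOMO of partner A to the LUMO of partner B at B3LYP-D3(BJ)/def2-SVP, 4.7 eV. Then the charge on each side. Partner A has given up 0.11 e of charge at the transition state, and partner B has taken up 0.11 e of charge at the transition state.

Now I can price the step. Unless the sentence names something else, read every energy as free energy (harmonic, 1 atm) at ωB97M-V/def2-TZVP on geometries from B3LYP-D3(BJ)/def2-SVP in the gas phase and every barrier as measured from the separated molecules. I begin with distortion. The electronic distortion energy of partner A at B3LYP-D3(BJ)/def2-SVP in the gas phase, 14.9 kcal/mol, is larger than that of partner B, 8.8 kcal/mol. The 14.9 kcal/mol of electronic energy to distort partner A, the 8.8 kcal/mol of electronic energy to distort partner B and the electronic interaction energy of -14.8 kcal/mol between them add up to the barrier of 8.9 kcal/mol in electronic energy above the separated molecules at B3LYP-D3(BJ)/def2-SVP in the gas phase.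

Now I turn to free energy. The step as a whole comes to a reaction energy of -42.0 kcal/mol at ωB97M-V/def2-TZVP//B3LYP-D3(BJ)/def2-SVP in the gas phase, in free energy (harmonic, 1 atm), between the separate, relaxed molecules of the two sides. The climb to the saddle point comes to a barrier of 25.3 kcal/mol at ωB97M-V/def2-TZVP//B3LYP-D3(BJ)/def2-SVP in the gas phase, in free energy (harmonic, 1 atm), above the separated molecules. The blind forecast of 26.0 kcal/mol for the barrier in free energy (harmonic, 1 atm) above the separated molecules at ωB97M-V/def2-TZVP//B3LYP-D3(BJ)/def2-SVP in the gas phase was 0.7 kcal/mol too high, which counts as a hit.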